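In the ketene `O=[C:5]=[CH:3]Cl`, C3 carries a chlorine atom and a hydrogen, and its neighbour C5 carries the outer oxygen. In the aldehyde `CC(C)(C)OC[CH:1]=[O:7]`, O7 is the carbonyl oxygen, and C1 bears a hydrogen and a methylene group that holds the tert-butoxy group. The product `CC(C)(C)OC[C@@H:1]1[O:7][C:5](=O)[C@@H:3]1Cl` contains a four-membered ring with the chlorine on the ring and the ether chain beside it. Two bonds form, C3-C1 and C5-O7. C3-C5 drops to a single bond, and C1-O7 drops to a single bond. How high is the barrier of this step? Which kind of energy does a quoted number belong to, and from which starting point is it counted?

Barriers are counted from the separated molecules; unless something else is named they are given in electronic energy, in the gas phase, at ωB97M-V/def2-TZVP//B3LYP-D3(BJ)/def2-SVP. The step has a barrier of 19.4 kcal/mol in electronic energy above the separated molecules at ωB97M-V/def2-TZVP//B3LYP-D3(BJ)/def2-SVP in the gas phase. The vibrational zero point is the next rung of the ladder. With this term included, the calculation arrives at a barrier of 21.5 kcal/mol in electronic energy with zero-point energy above the separated molecules at ωB97M-V/def2-TZVP//B3LYP-D3(BJ)/def2-SVP in the gas phase. The enthalpy of activation is the enthalpy of the saddle point minus the enthalpy of the starting point, at a given temperature and pressure. For this pair of molecules the step shows a barrier of 20.7 kcal/mol in enthalpy above the separated molecules at ωB97M-V/def2-TZVP//B3LYP-D3(BJ)/def2-SVP in the gas phase. Free energy is the next rung, and the step now stands at a barrier of 34.4 kcal/mol in free energy (harmonic, 1 atm) above the separated molecules at ωB97M-V/def2-TZVP//B3LYP-D3(BJ)/def2-SVP in the gas phase. Two further choices remain on this rung: the treatment of the low modes and the standard state. The low-mode treatment gives a barrier of 35.2 kcal/mol in free energy (low modes after Grimme, 1 atm) above the separated molecules at ωB97M-V/def2-TZVP//B3LYP-D3(BJ)/def2-SVP in the gas phase. Changing the standard state leads to a barrier of 32.5 kcal/mol in free energy (harmonic, 1 M) above the separated molecules at ωB97M-V/def2-TZVP//B3LYP-D3(BJ)/def2-SVP in the gas phase and to a barrier of 33.3 kcal/mol in free energy (low modes after Grimme, 1 M) above the separated molecules at ωB97M-V/def2-TZVP//B3LYP-D3(BJ)/def2-SVP in the gas phase.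

The same saddle point also has a second zero. On that count the step has a barrier of 25.4 kcal/mol in electronic energy above the complex of the two partners at ωB97M-V/def2-TZVP//B3LYP-D3(BJ)/def2-SVP in the gas phase. Its counterpart on the free-energy rung is a barrier of 29.8 kcal/mol in free energy (harmonic, 1 atm) above the complex of the two partners at ωB97M-V/def2-TZVP//B3LYP-D3(BJ)/def2-SVP in the gas phase. How far apart do the two zeros lie? Counted from the complex of the two partners the barrier in electronic energy at B3LYP-D3(BJ)/def2-SVP in the gas phase is 8.4 kcal/mol higher than counted from the separated molecules. Keep basis-set superposition in mind: with a double-zeta basis, partners that sit close use each other's basis functions, so the complex and the saddle point both come out a few kcal/mol too low relative to the separated molecules.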